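`Cl[C:3]#[N+:1][O-:5].C/[CH:6]=[N:4]/C>>C[C@@H:6]1[O:5][N:1]=[C:3](Cl)[N:4]1C`

`[CH:3]#[N+:1][O-:5].C/[CH:6]=[N:4]/C>>C[C@@H:6]1[O:5][N:1]=[CH:3][N:4]1C`

Taken from left to right as drawn, each of the two reactions is a 1,3-dipolar cycloaddition of a nitrile oxide to an imine.

Notes to self. Same in the chloro member and the hydrogen member: the imine, with a methyl group on C6 and another on N4, and the nitrile oxide unit C3, N1, O5. Left-hand side of each reaction: those two separate molecules, the nitrile oxide drawn with a plus charge on N1 and a minus charge on O5. Right-hand side: one neutral molecule, with a ring of five atoms running C3, N1, O5, C6, N4. New on the right are C3-N4 and O5-C6: each of these two bonds forms in both members. C3-N1 drops to a double bond, N4-C6 drops to a single bond, and no atom pair loses its bond altogether. The one change is the group on C3: chlorine in the chloro member, hydrogen in the hydrogen member. On both sides that group sits directly on C3, an atom whose bonds change; in the ring, C3 stands between N1 and N4.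

One definition serves both members: right-hand side less left-hand side, taken between the separate, relaxed molecules of the two sides; the structures of reactants and products were optimised once, at B3LYP-D3(BJ)/def2-SVP, and both levels use them; two reaction energies within 1.0 kcal/mol of each other are too close to call; otherwise the more negative one is named as the lower; gas phase and electronic energy are common to the four reaction energies.

The reaction energies at B3LYP/def2-SVP are -44.4 kcal/mol (the chloro member) and -35.7 kcal/mol (the hydrogen member), so that the chloro member lies 8.7 kcal/mol lower.

Taken at B3LYP-D3(BJ)/def2-SVP, the reaction energy is -50.5 kcal/mol in the chloro member's case and -40.4 kcal/mol in the hydrogen member's: the chloro member is lower in reaction energy by 10.1 kcal/mol.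

On paper, the hydrogen member's reaction forwards and the chloro member's backwards add up to an exchange, whose energy is the hydrogen member's reaction energy less the chloro member's.

As the level changes, the chloro member's reaction energy shifts by -6.1 kcal/mol, the hydrogen member's by -4.7 kcal/mol; with its sign, the difference is +8.7 kcal/mol before and +10.1 kcal/mol after the change, 1.4 kcal/mol apart.

In this class, where 81 pairs of 67 reactions are counted, the median sizes are 7.3 kcal/mol for the shift of a reaction energy and 1.4 kcal/mol for the change of a difference; in eight pairs out of ten the change stays at 2.0 kcal/mol or less; a lower member can be named at B3LYP/def2-SVP in 59 pairs: at B3LYP-D3(BJ)/def2-SVP the same member is lower in 54, the other in none, and the call is too close in 5; this pair is one of the pairs counted for the class.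

On a further pair from this class, estimate the difference at B3LYP-D3(BJ)/def2-SVP by the one at B3LYP/def2-SVP; eight times out of ten the two lie within 2.0 kcal/mol; the lower member stays the lower in 54 of 59 pairs that can be ranked; a difference changes by 1.4 kcal/mol in the median, a reaction energy on its own shifts by 7.3 kcal/mol: at least twice as much; what is measured is the change of level, not the error of either level.

This pair: a change of 1.4 kcal/mol in the difference, within the 2.0 kcal/mol that covers eight pairs in ten; the ranking is the same both times: the chloro member lies lower at B3LYP/def2-SVP and at B3LYP-D3(BJ)/def2-SVP.

How often such an estimate holds was counted on some computed cases of the class; for further cases it may hold less often.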